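Look at `CC/[C:9](=[C:2](\C)[CH-:1][N+:10]#[C:7]C)[CH3:8]>>CC[C:9](/[C:2](C)=[CH:1]\[N:10]=[CH:7]\C)=[CH2:8]`: which bonds have to be made and broken? H8-C7 forms, and H8-C8 breaks. As drawn, from left to right, this step is a [1,6] shift of hydrogen from a methyl group, cis to the dipole on the far carbon of the vinyl group, to the nitrile carbon of a C-vinyl nitrile ylide, giving a 2-azatriene. What do you find at each atom of the reactant? C7 is the nitrile carbon: it carries a methyl group and is drawn with a triple bond to N10, which bears the plus charge. N10 is joined to C1, which has one hydrogen and bears the minus charge. C1 is joined to C2, and C2 carries a methyl group and a double bond to C9. C9 carries an ethyl group and C8, the methyl carbon that holds H8. And what do you find in the product? It has no formal charges. H8 passes from C8 to C7, and you now see C7 holding the former H8 and its methyl group, with a double bond to N10. C8-C9 rises to a double bond, and C8 is now a methylene end. C2-C1 rises to a double bond, and C9-C2 drops to a single bond. Every structure stays as optimised in the gas phase; a solvent model changes the energy alone; every barrier is taken from the reactant at its lowest located minimum; every barrier here is an electronic energy at B3LYP-D3(BJ)/def2-SVP. The barrier of this step is 12.3 kcal/mol in the gas phase, 12.9 kcal/mol in a conductor-like polarizable continuum model of toluene: a change of +0.6 kcal/mol. Among the steps counted for the class, 166 in all, a median shift of +0.6 kcal/mol is found, and a span of +0.4 kcal/mol to +0.8 kcal/mol for eight of ten; this step is one of the counted; it lies within that span. When a further step of the class is taken up, the barrier in the conductor-like model of toluene is estimated as the one in the gas phase plus 0.6 kcal/mol; the margin that goes with the estimate is 0.2 kcal/mol, the farthest that the span runs from its median; the margin takes up the spread of the shift: how near a continuum model comes to a real solvent is another matter. For the step at hand, 12.3 kcal/mol plus 0.6 kcal/mol gives 12.9 kcal/mol, the very value computed in the conductor-like model of toluene, to the tenth; with nothing added the gap would be 0.6 kcal/mol.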